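Notes to self on what "the barrier" means, using one substitution step: `[OH-:2].C#C[CH2:5][Br:8]>>C#C[CH2:5][OH:2].[Br-:8]`.

Start with the drawing. C5 is a methylene carbon. It carries two hydrogens, the bromine Br8, and an ethynyl group with a terminal hydrogen at its other end. O2 belongs to hydroxide, which bears the negative formal charge. In the products O2 sits on C5 as the alcohol `C#C[CH2:5][OH:2]`, and Br8 has left as bromide with the charge. The bookkeeping is short: O2-C5 forms, C5-Br8 breaks, and the triple bond is drawn the same on both sides.

Questions for later. How high is the saddle point above hydroxide and `C#CCBr`? And which number do I quote when somebody asks for the barrier, given that one saddle point can be described in several kinds of energy?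

Convention before any number: unless something else is named, an energy here is an electronic energy at ωB97M-V/def2-TZVP on geometries from B3LYP-D3(BJ)/ma-def2-SVP (with p functions on hydrogen) in a conductor-like polarizable continuum model of acetonitrile, and a barrier is counted from the separated molecules; the geometries were optimised in that medium too.

In that convention the calculation gives a barrier of 3.0 kcal/mol in electronic energy above the separated molecules at ωB97M-V/def2-TZVP//B3LYP-D3(BJ)/ma-def2-SVP (with p functions on hydrogen) in a conductor-like polarizable continuum model of acetonitrile.

Now walk through the kinds of energy one at a time. For the vibrational ground state, going from electronic energy to electronic energy with zero-point energy at B3LYP-D3(BJ)/ma-def2-SVP (with p functions on hydrogen) in a conductor-like polarizable continuum model of acetonitrile moves the barrier, counted from the separated molecules, by 0.4 kcal/mol, which counts as about the same. The value to write down for that kind is a barrier of 3.4 kcal/mol in electronic energy with zero-point energy above the separated molecules at ωB97M-V/def2-TZVP//B3LYP-D3(BJ)/ma-def2-SVP (with p functions on hydrogen) in a conductor-like polarizable continuum model of acetonitrile. Next the thermal terms: going from electronic energy to enthalpy at B3LYP-D3(BJ)/ma-def2-SVP (with p functions on hydrogen) in a conductor-like polarizable continuum model of acetonitrile moves the barrier, counted from the separated molecules, by 0.1 kcal/mol, which counts as about the same.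

Then the free energy. With all modes treated as harmonic, going from electronic energy to free energy (harmonic, 1 atm) at B3LYP-D3(BJ)/ma-def2-SVP (with p functions on hydrogen) in a conductor-like polarizable continuum model of acetonitrile raises the barrier, counted from the separated molecules, by 7.5 kcal/mol. The computed result for that kind is a barrier of 10.5 kcal/mol in free energy (harmonic, 1 atm) above the separated molecules at ωB97M-V/def2-TZVP//B3LYP-D3(BJ)/ma-def2-SVP (with p functions on hydrogen) in a conductor-like polarizable continuum model of acetonitrile.

Definition for myself: the free energy of activation is the difference in free energy between the transition state and the chosen starting point, at a stated temperature and standard state, and it is the quantity that enters the rate expression of transition state theory.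

What does the standard state do to the same harmonic number? The answer from the calculation is a barrier of 8.7 kcal/mol in free energy (harmonic, 1 M) above the separated molecules at ωB97M-V/def2-TZVP//B3LYP-D3(BJ)/ma-def2-SVP (with p functions on hydrogen) in a conductor-like polarizable continuum model of acetonitrile.

Last, the treatment of the low modes. Here going from electronic energy to free energy (low modes after Grimme, 1 atm) at B3LYP-D3(BJ)/ma-def2-SVP (with p functions on hydrogen) in a conductor-like polarizable continuum model of acetonitrile raises the barrier, counted from the separated molecules, by 8.0 kcal/mol. At the other standard state the optimised saddle point comes with a barrier of 9.1 kcal/mol in free energy (low modes after Grimme, 1 M) above the separated molecules at ωB97M-V/def2-TZVP//B3LYP-D3(BJ)/ma-def2-SVP (with p functions on hydrogen) in a conductor-like polarizable continuum model of acetonitrile. For the gas-type standard state the entry in my notebook is a barrier of 11.0 kcal/mol in free energy (low modes after Grimme, 1 atm) above the separated molecules at ωB97M-V/def2-TZVP//B3LYP-D3(BJ)/ma-def2-SVP (with p functions on hydrogen) in a conductor-like polarizable continuum model of acetonitrile.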